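Let us start with what stands on the board: `C[C:9](=[S:7])[O:4][c:6]1ccccc1-c1ccoc1>>C[C:9]([S:7][c:6]1ccccc1-c1ccoc1)=[O:4]`. C9 carries a methyl group, a double bond to S7 and a single bond to O4. O4 in turn is bonded to C6, a carbon of a benzene ring, and the ring carbon next to C6 bears a furan ring. In the product, S7 is bonded to C6, and C9 keeps its methyl group and has a double bond to O4. C6-O4 breaks and C6-S7 forms. O4-C9 rises to a double bond, and C9-S7 drops to a single bond. None of the bonds we have named touches the furan ring or the methyl group.

The step drawn here, read from left to right, is a 1,3 shift of an aryl group from oxygen to sulfur in O-aryl thiono compounds.

We have two questions to put to the calculation. How high is the saddle point that links these two structures? And which number do we mean when we say "the barrier", given that one saddle point can be quoted in several kinds of energy?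

Before any energy goes on the board, we fix the convention: unless something else is named, an energy here is an electronic energy at ωB97M-V/def2-TZVP on geometries from B3LYP-D3(BJ)/def2-SVP in the gas phase and a barrier is counted from the reactant at its lowest located minimum. In the calculation, the saddle point stands at a 44.1 kcal/mol barrier in electronic energy above the reactant at its lowest located minimum at ωB97M-V/def2-TZVP//B3LYP-D3(BJ)/def2-SVP in the gas phase. We start from that entry and walk through the kinds of energy one at a time, with the saddle point and the reactant held fixed. Vibrations come in with the next entry, a 42.3 kcal/mol barrier in electronic energy with zero-point energy above the reactant at its lowest located minimum at ωB97M-V/def2-TZVP//B3LYP-D3(BJ)/def2-SVP in the gas phase. Our next entry is a 42.3 kcal/mol barrier in enthalpy above the reactant at its lowest located minimum at ωB97M-V/def2-TZVP//B3LYP-D3(BJ)/def2-SVP in the gas phase. The walk continues to a 42.9 kcal/mol barrier in free energy (harmonic, 1 atm) above the reactant at its lowest located minimum at ωB97M-V/def2-TZVP//B3LYP-D3(BJ)/def2-SVP in the gas phase.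

We owe each other a word on the soft vibrations. In the treatment of low modes after Grimme, the entropy of each vibration lies between that of a harmonic oscillator and that of a free rotor, the softer the vibration the closer to the rotor, while zero-point energy and enthalpy stay harmonic. With that treatment in place, the board carries a 42.5 kcal/mol barrier in free energy (low modes after Grimme, 1 atm) above the reactant at its lowest located minimum at ωB97M-V/def2-TZVP//B3LYP-D3(BJ)/def2-SVP in the gas phase.

The standard state gives us two further entries. One is a 42.9 kcal/mol barrier in free energy (harmonic, 1 M) above the reactant at its lowest located minimum at ωB97M-V/def2-TZVP//B3LYP-D3(BJ)/def2-SVP in the gas phase. The other is a 42.5 kcal/mol barrier in free energy (low modes after Grimme, 1 M) above the reactant at its lowest located minimum at ωB97M-V/def2-TZVP//B3LYP-D3(BJ)/def2-SVP in the gas phase.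

Where does the step lead, once it is over the saddle point? The calculation gives a -9.0 kcal/mol reaction energy in electronic energy between the minima at the two ends of the path at B3LYP-D3(BJ)/def2-SVP in the gas phase. We also note a -10.6 kcal/mol reaction energy in electronic energy between the minima at the two ends of the path at ωB97M-V/def2-TZVP//B3LYP-D3(BJ)/def2-SVP in the gas phase.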